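In `CS(=O)(=O)[N:6]=[N+:5]=[N-:9].C/[CH:2]=[CH:3]/CC#N>>CS(=O)(=O)[N:6]1[N:5]=[N:9][C@H:3](CC#N)[C@H:2]1C`, the azide nitrogen N6 carries a methylsulfonyl group, while the far end of the azide, N9, has no substituent; N5, between them, bears the formal positive charge and N9 the formal negative charge. On the other partner, C2 and C3 are the two carbons of the double bond: a methyl group sits on C2, and a methylene group carrying a cyano group sits on C3. Each of these two carbons also keeps one hydrogen. As drawn, N6 binds to C2 and N9 binds to C3, so the nitrogen with the sulfonyl group ends up beside the carbon with the methyl group. The new bonds N6-C2 and N9-C3 close a product ring of five atoms, three nitrogens and two carbons. In the drawing, N6-N5 drops to a single bond, and C2-C3 drops to a single bond. The step drawn here, read from left to right, is a 1,3-dipolar cycloaddition of an azide to an alkene.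

The saddle point and the minima on both sides were optimised at B3LYP-D3(BJ)/def2-SVP, and each further level here is a single point on those same structures. At the saddle point the reacting atoms form a ring of five atoms. Two questions are open. How high is the barrier to forming N6-C2 and N9-C3 at each level, and how far apart do the levels put it? What reaction energy belongs to the drawn product at each level?

The setting, unless another is named: electronic energy, B3LYP-D3(BJ)/def2-SVP, the gas phase, with a barrier measured from the separated molecules. For this saddle point, the calculation finds a barrier that comes to 9.4 kcal/mol in electronic energy above the separated molecules at B3LYP-D3(BJ)/def2-SVP in the gas phase. From the two reactants to the drawn product, the step carries a -30.7 kcal/mol reaction energy in electronic energy between the separate, relaxed molecules of the two sides at B3LYP-D3(BJ)/def2-SVP in the gas phase.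

The next level keeps the functional of the geometry's own level and changes the basis set alone. On the same structures, this single point gives a barrier that comes to 8.6 kcal/mol in electronic energy above the separated molecules at B3LYP-D3(BJ)/6-31G(d)//B3LYP-D3(BJ)/def2-SVP in the gas phase. The product side now stands at a -31.3 kcal/mol reaction energy in electronic energy between the separate, relaxed molecules of the two sides at B3LYP-D3(BJ)/6-31G(d)//B3LYP-D3(BJ)/def2-SVP in the gas phase. Set against B3LYP-D3(BJ)/def2-SVP, B3LYP-D3(BJ)/6-31G(d)//B3LYP-D3(BJ)/def2-SVP moves the barrier, counted from the separated molecules, by 0.8 kcal/mol: the two values count as about the same; both barriers are in electronic energy in the gas phase.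

The remaining level keeps the basis set of the geometry's own level and changes the functional. Its single point yields a barrier that comes to 14.5 kcal/mol in electronic energy above the separated molecules at ωB97X-D/def2-SVP//B3LYP-D3(BJ)/def2-SVP in the gas phase. For the drawn product, the same single points yield a -36.8 kcal/mol reaction energy in electronic energy between the separate, relaxed molecules of the two sides at ωB97X-D/def2-SVP//B3LYP-D3(BJ)/def2-SVP in the gas phase. Set against B3LYP-D3(BJ)/def2-SVP, ωB97X-D/def2-SVP//B3LYP-D3(BJ)/def2-SVP raises the barrier, counted from the separated molecules, by 5.1 kcal/mol; both barriers are in electronic energy in the gas phase. Outside that comparison, ωB97M-V/def2-TZVP, which benchmarks usually find more accurate, gives this step a barrier of 17.4 kcal/mol and a reaction energy of -31.5 kcal/mol on the same geometries.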